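`CC(=O)[CH:9]=[N+:5]=[N-:1].CCC[C:6]#[N:7]`

Five atoms make the ring that matters here: C9, N5, N1, N7 and C6. I write the step down as drawn: `CC(=O)[CH:9]=[N+:5]=[N-:1].CCC[C:6]#[N:7]>>CCC[C:6]1=[N:7][N:1]=[N:5][C@H:9]1C(C)=O`. I start on the left. C9 carries a hydrogen and the acetyl group, and it is joined to N5. N5 is joined to the end atom N1. N5 bears the formal plus charge and N1 the formal minus charge. The partner is a nitrile: C6 holds a propyl chain and a triple bond to N7.

Now the right side. C9-C6 is a new bond. N1-N7 is a new bond. That closes the ring in the order C9, N5, N1, N7, C6. C9-N5 drops to a single bond. C6-N7 is drawn triple on the left and double on the right. The formal charges are gone from the product.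

The step drawn here, read from left to right, is a 1,3-dipolar cycloaddition of a diazo compound to a nitrile.

I have three questions. How high is the saddle point between these two sides? Does that height stay the same when I change the kind of energy? Where does the path end, measured from where it starts?

I fix my convention now: what follows is electronic energy at ωB97M-V/def2-TZVP on geometries from B3LYP-D3(BJ)/def2-SVP in the gas phase wherever nothing else is named, with each barrier counted from the separated molecules. The bare electronic energy is my starting point. The calculation finds a barrier of 25.6 kcal/mol in electronic energy above the separated molecules at ωB97M-V/def2-TZVP//B3LYP-D3(BJ)/def2-SVP in the gas phase. I keep that as my reference and move down the list one term at a time.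

Zero-point energy is the vibrational energy that a molecule keeps even in its lowest quantum state. With that term included, I write down a barrier of 26.9 kcal/mol in electronic energy with zero-point energy above the separated molecules at ωB97M-V/def2-TZVP//B3LYP-D3(BJ)/def2-SVP in the gas phase. Enthalpy is the next kind on my list. Here I have a barrier of 26.2 kcal/mol in enthalpy above the separated molecules at ωB97M-V/def2-TZVP//B3LYP-D3(BJ)/def2-SVP in the gas phase.

Now I turn to free energy, starting with the harmonic form. The saddle point stands at a barrier of 39.9 kcal/mol in free energy (harmonic, 1 atm) above the separated molecules at ωB97M-V/def2-TZVP//B3LYP-D3(BJ)/def2-SVP in the gas phase. I keep the harmonic treatment and change the standard state. That gives a barrier of 38.0 kcal/mol in free energy (harmonic, 1 M) above the separated molecules at ωB97M-V/def2-TZVP//B3LYP-D3(BJ)/def2-SVP in the gas phase. Next I return to the previous standard state and change the treatment of the low modes. I now have a barrier of 40.5 kcal/mol in free energy (low modes after Grimme, 1 atm) above the separated molecules at ωB97M-V/def2-TZVP//B3LYP-D3(BJ)/def2-SVP in the gas phase. I make both changes at once. The entry is a barrier of 38.6 kcal/mol in free energy (low modes after Grimme, 1 M) above the separated molecules at ωB97M-V/def2-TZVP//B3LYP-D3(BJ)/def2-SVP in the gas phase.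

That leaves the end of the path.

The step has a reaction energy in electronic energy between the minima at the two ends of the path at ωB97M-V/def2-TZVP//B3LYP-D3(BJ)/def2-SVP in the gas phase that comes to 1.1 kcal/mol.

The step has a reaction energy in electronic energy between the minima at the two ends of the path at B3LYP-D3(BJ)/def2-SVP in the gas phase that comes to 5.9 kcal/mol.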